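`CC(C)[C:1]#[C:8][C:2]1([O:7][S:4]C)CCC1`

Start with the ring of five reacting atoms at the saddle point, C1, C8, C2, O7 and S4, in this step: `CC(C)[C:1]#[C:8][C:2]1([O:7][S:4]C)CCC1>>CC(C)[C:1]([S@:4](C)=[O:7])=[C:8]=[C:2]1CCC1`.

As drawn, from left to right, this step is a [2,3]-sigmatropic rearrangement of a propargylic sulfenate to an allenyl sulfoxide.

What can you read off the left-hand structure? C2 is a carbon of a four-membered ring, and outside that ring it carries the oxygen O7 and the alkyne carbon C8. O7 is bonded to the sulfur S4, which bears a methyl group. C8 is triple-bonded to C1, and C1 bears an isopropyl group.

Now the right-hand structure. C1 is bonded to S4, and O7 stays bonded to S4, with that bond drawn double. C1, C8 and C2 now form a chain of two double bonds, and C2 is still a member of the four-membered ring.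

Which bonds must change? C1-S4 forms, a new bond between carbon and sulfur. C2-O7 breaks. C8-C2 gains double-bond character, and so does O7-S4. C1-C8 is drawn triple on the left and double on the right.

Where do the energies come from? The saddle point and the minima on both sides were optimised at B3LYP-D3(BJ)/def2-SVP, and every other level here is a single point on those optimised structures. Two questions are open for you. How high is the barrier at each level, and how far does each value differ from the one at the geometry's own level?

The setting, unless another is named: electronic energy, B3LYP-D3(BJ)/def2-SVP, the gas phase, with a barrier measured from the reactant at its lowest located minimum.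

How high is the saddle point, then? The calculation gives a barrier of 22.1 kcal/mol in electronic energy above the reactant at its lowest located minimum at B3LYP-D3(BJ)/def2-SVP in the gas phase. For the whole step you have a reaction energy of 8.3 kcal/mol in electronic energy between the reactant and the product, each at its lowest located minimum at B3LYP-D3(BJ)/def2-SVP in the gas phase.

Now take the other levels, one at a time. With the same basis set comes a barrier of 24.2 kcal/mol in electronic energy above the reactant at its lowest located minimum at B3LYP/def2-SVP//B3LYP-D3(BJ)/def2-SVP in the gas phase. Its partner for the whole step is a reaction energy of 9.6 kcal/mol in electronic energy between the reactant and the product, each at its lowest located minimum at B3LYP/def2-SVP//B3LYP-D3(BJ)/def2-SVP in the gas phase. With B3LYP-D3(BJ)/def2-SVP as the reference, B3LYP/def2-SVP//B3LYP-D3(BJ)/def2-SVP gives a barrier, counted from the reactant at its lowest located minimum, that is 2.1 kcal/mol higher, in electronic energy in the gas phase.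

Next come three levels that share a functional and differ in basis set. The opening one brings a barrier of 30.4 kcal/mol in electronic energy above the reactant at its lowest located minimum at M06-2X/6-31G(d)//B3LYP-D3(BJ)/def2-SVP in the gas phase, and beside it stands a reaction energy of 13.1 kcal/mol in electronic energy between the reactant and the product, each at its lowest located minimum at M06-2X/6-31G(d)//B3LYP-D3(BJ)/def2-SVP in the gas phase. With B3LYP-D3(BJ)/def2-SVP as the reference, M06-2X/6-31G(d)//B3LYP-D3(BJ)/def2-SVP gives a barrier, counted from the reactant at its lowest located minimum, that is 8.3 kcal/mol higher, in electronic energy in the gas phase.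

What does the second basis set give? You get a barrier of 29.2 kcal/mol in electronic energy above the reactant at its lowest located minimum at M06-2X/6-311+G(d,p)//B3LYP-D3(BJ)/def2-SVP in the gas phase, together with a reaction energy of 12.7 kcal/mol in electronic energy between the reactant and the product, each at its lowest located minimum at M06-2X/6-311+G(d,p)//B3LYP-D3(BJ)/def2-SVP in the gas phase. With B3LYP-D3(BJ)/def2-SVP as the reference, M06-2X/6-311+G(d,p)//B3LYP-D3(BJ)/def2-SVP gives a barrier, counted from the reactant at its lowest located minimum, that is 7.1 kcal/mol higher, in electronic energy in the gas phase.

And the third? Here you find a barrier of 26.5 kcal/mol in electronic energy above the reactant at its lowest located minimum at M06-2X/def2-TZVP//B3LYP-D3(BJ)/def2-SVP in the gas phase, along with a reaction energy of 4.2 kcal/mol in electronic energy between the reactant and the product, each at its lowest located minimum at M06-2X/def2-TZVP//B3LYP-D3(BJ)/def2-SVP in the gas phase. With B3LYP-D3(BJ)/def2-SVP as the reference, M06-2X/def2-TZVP//B3LYP-D3(BJ)/def2-SVP gives a barrier, counted from the reactant at its lowest located minimum, that is 4.4 kcal/mol higher, in electronic energy in the gas phase.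

One level remains, with a functional of its own. It offers a barrier of 26.9 kcal/mol in electronic energy above the reactant at its lowest located minimum at ωB97X-D/6-311+G(d,p)//B3LYP-D3(BJ)/def2-SVP in the gas phase, and for the whole step a reaction energy of 8.2 kcal/mol in electronic energy between the reactant and the product, each at its lowest located minimum at ωB97X-D/6-311+G(d,p)//B3LYP-D3(BJ)/def2-SVP in the gas phase. With B3LYP-D3(BJ)/def2-SVP as the reference, ωB97X-D/6-311+G(d,p)//B3LYP-D3(BJ)/def2-SVP gives a barrier, counted from the reactant at its lowest located minimum, that is 4.8 kcal/mol higher, in electronic energy in the gas phase. By experiment this kind of rearrangement runs downhill, even where a calculation makes it uphill: in solution, propargylic sulfenates as a rule turn wholly into the allenyl sulfoxides.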